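What has to happen to the bonds in `C[N+:9](=[CH2:2])[N-:6]C(=O)C(F)(F)F.Cl[C:8]#[CH:4]>>C[N:9]1[CH2:2][CH:4]=[C:8](Cl)[N:6]1C(=O)C(F)(F)F`, and what margin do I keep on the barrier of a further reaction of its class?

Two bonds have to be made, C2-C4 and N6-C8, and no bond is broken outright: C2-N9 drops to a single bond, and C4-C8 drops to a double bond. As drawn, from left to right, this step is a 1,3-dipolar cycloaddition of an azomethine imine to an alkyne.

Start with the azomethine imine, a chain of three atoms: C2, N9 and N6. C2 is a methylene end, with two hydrogens, joined by a double bond to N9. N9 carries a methyl group and the formal positive charge, and a single bond links it to N6. N6 carries the formal negative charge and an acyl group, whose carbonyl carbon bears a trifluoromethyl group. The two formal charges cancel, so the molecule as a whole is neutral.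

The alkyne is chloroacetylene, with only two carbons to offer. C8 bears the chlorine, C4 bears the one hydrogen, and a triple bond joins them.

Now place the two molecules as the labels demand. The two ends of the chain meet the two ends of the alkyne: the methylene end C2 pairs with the hydrogen-bearing C4, and N6 pairs with the chlorine-bearing C8. N9, the middle atom of the chain, gains no new partner.

What is new in `C[N:9]1[CH2:2][CH:4]=[C:8](Cl)[N:6]1C(=O)C(F)(F)F` is a five-membered ring of two nitrogens and three carbons, with its one double bond between C4 and C8 and no formal charge left on either nitrogen. The chlorine, the methyl group and the acyl group remain on C8, N9 and N6.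

B3LYP-D3(BJ)/def2-SVP for energies, geometries and harmonic frequencies alike, ideal gases at 298.15 K and 1 atm each; in this class two molecules meet at the saddle point, and barriers count from the separated molecules. From electronic to Gibbs free energy a barrier adds three changes: zero-point energy, thermal enthalpy, and entropy times minus the temperature. A correction of +12.3 kcal/mol leads from 7.5 kcal/mol in electronic energy to 19.8 kcal/mol in free energy. The entropy term alone comes to +12.2 kcal/mol: at the saddle point two molecules move as one unit, and free motion has turned into vibration. 54 reactions of the class are counted: their median correction is +13.2 kcal/mol, and four of five run from +11.7 kcal/mol to +15.0 kcal/mol; here it lies inside that range. For a further reaction of the class: its electronic barrier plus 13.2 kcal/mol, margin 1.8 kcal/mol: enough in at least four of five counted reactions. Here: 7.5 kcal/mol plus 13.2 kcal/mol makes 20.7 kcal/mol, against 19.8 kcal/mol computed: 0.9 kcal/mol apart, inside the margin.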